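Student: What has to happen to the bonds in `COC(=O)[c:4]1[n:6][n:9][n:8](-c2cccc(OC)c2)[n:1]1>>COC(=O)[C:4]#[N+:1][N-:8]c1cccc(OC)c1.[N:6]#[N:9]`?

Tutor: No bond between a new pair of atoms has to be made; the two that have to break are C4-N6 and N8-N9. As drawn, from left to right, this step is a loss of dinitrogen from a 2-substituted tetrazole to a nitrile imine. Start with the reactant, whose ring has five atoms, one carbon and four nitrogens. Going round it, C4 is bonded to N6, N6 to N9, N9 to N8, N8 to N1, and N1 back to C4. C4 carries a methyl ester group, attached through its carbonyl carbon. N8 carries a phenyl group with a methoxy group at the meta position. The reactant as drawn has no formal charges. N6 and N9 are neighbours in the ring, and they leave as one molecule: N6 gives up its bond to C4, N9 its bond to N8. The dinitrogen that results is drawn with a triple bond between N6 and N9. The other product is an open chain of C4, N1 and N8, with the ester group at one end and the aryl group at the other. C4 is drawn there with a triple bond to N1. N1 bears a formal positive charge, and N8 bears a formal negative charge.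

The geometries are those optimised in the gas phase, and a solvent model enters by single-point energies on them; the level is B3LYP-D3(BJ)/def2-SVP throughout, and the kind of energy is electronic; every barrier is taken from the reactant at its lowest located minimum. This step's barrier stands at 36.2 kcal/mol in the gas phase and at 39.1 kcal/mol in a conductor-like polarizable continuum model of acetonitrile, a shift of +2.9 kcal/mol with the change of medium. With 274 steps of this class counted, the shift of the barrier has +3.0 kcal/mol as its median and +1.0 kcal/mol to +3.6 kcal/mol as the span of eight in ten; this step is one of the counted; it lies within that span. Turning to a further step of this class, the estimate of the barrier in the conductor-like model of acetonitrile is the value in the gas phase plus 3.0 kcal/mol; the margin on that is 2.0 kcal/mol (so far does the span reach from its median); the margin tells how well the one medium's barrier can stand in for the other's, nothing on the continuum model's accuracy; the margin of this class is larger than half of its median shift (2.0 kcal/mol against 3.0 kcal/mol): in eight of ten counted steps the barrier shifts the same way, by +1.0 kcal/mol at one end and +3.6 kcal/mol at the other. With this step's own numbers the rule reads 36.2 kcal/mol plus 3.0 kcal/mol, or 39.2 kcal/mol; the calculation in the conductor-like model of acetonitrile gives 39.1 kcal/mol, so that 0.1 kcal/mol lies between the two, inside the margin; the barrier in the gas phase, left as it is, lies 2.9 kcal/mol from the value computed in the conductor-like model of acetonitrile.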